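`Br[c:2]1o[cH:1][cH:4][cH:9]1.C1CC1[CH:8]=[O:3]>>Br[C@@:2]12O[C@@H:1]([CH:4]=[CH:9]1)[C@@H:8](C1CC1)[O:3]2`

A five-membered ring bearing bromine beside its ring oxygen meets an aldehyde that carries a cyclopropyl group. Two bonds form, C1-C8 and C2-O3, and none breaks. The product as drawn is bicyclic, with an oxygen bridge kept from the five-membered ring.

As to the names of the two molecules, partner A is `Br[c:2]1[cH:9][cH:4][cH:1]o1`, which bears C1, C2, C4 and C9, and partner B is `[O:3]=[CH:8]C1CC1`, which bears O3 and C8. In the calculation the reactant end of the path is one complex in which the two partners lie side by side.

In e, and in the order reactant end of the path, transition state, product end, the labelled atoms bear these IAO charges, at B3LYP-D3(BJ)/def2-SVP: C1 0.00, 0.03, 0.07; C4 -0.19, -0.13, -0.16; C9 -0.21, -0.17, -0.16; C2 0.09, 0.22, 0.33; C8 0.27, 0.14, 0.09; O3 -0.39, -0.49, -0.40.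

C8 is the carbonyl carbon of the aldehyde, with the cyclopropyl ring as its neighbour. According to the computed charges, the largest shift toward negative charge among the labelled atoms on the way to the transition state is C8's: 0.13 e.

C2 is the ring carbon that holds the bromine and sits next to the ring oxygen. For this side of the reacting ring, among the labelled atoms C2 has become more positive by 0.13 e on the way to the transition state, more than any other.

The bromine, the ring oxygen and the four ring carbons count as one molecule, and partner A as a whole bears a net charge of +0.27 e at the transition state: it has given up that much negative charge to the other partner.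

The Wiberg bond orders (IAO basis, at B3LYP-D3(BJ)/def2-SVP) of the bonds that change, again at the reactant end of the path, the transition state and the product end: C1-C8 0.01, 0.60, 0.94; C2-O3 0.01, 0.36, 0.93; C4-C9 1.25, 1.62, 1.90; C1-C4 1.63, 1.19, 1.00; C9-C2 1.59, 1.21, 0.97; C8-O3 1.89, 1.33, 0.92.

C1-C8 joins the unsubstituted ring carbon next to the ring oxygen to the carbonyl carbon, while C2-O3 joins the bromine-bearing carbon to the carbonyl oxygen. In the endo ring of six reacting atoms, at the transition state C1-C8, which forms, has gone through 63% of its change in bond order, the most among the bonds that form or break, and C2-O3, which forms, through 38%, the least.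

Reactant end of the path, transition state, product end: in that order, the sum of the Wiberg orders of the changing bonds that end at one atom: C8 (C1-C8 and C8-O3): 1.90, 1.93, 1.86, all three within 0.10 of each other; C2 (C2-O3 and C9-C2): 1.60, 1.57, 1.90, the transition state's neither the lowest nor the highest of the three by as much as 0.10.

For the joining of the carbonyl group to the two ring carbons the calculation gives a barrier of 27.5 kcal/mol in electronic energy above the separated molecules at ωB97M-V/def2-TZVP//B3LYP-D3(BJ)/def2-SVP in the gas phase.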